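`CC(=O)O[C:10]1=[C:8](C)[C:1](=[O:6])[C:9](=[O:4])[O:5]1`

A: On the left stands a five-membered ring of O5, C10, C8, C1 and C9. C10 carries an acetyloxy group and C8 a methyl group. C1 and C9 are neighbouring carbonyl carbons, with O6 on C1 and O4 on C9, and C9 is also bonded to the ring oxygen O5.

B: And the whole step?

A: It is drawn as `CC(=O)O[C:10]1=[C:8](C)[C:1](=[O:6])[C:9](=[O:4])[O:5]1>>CC(=O)O[C:10]([C:8](C)=[C:1]=[O:6])=[O:5].[C-:9]#[O+:4]`.

A: As drawn, from left to right, this step is a loss of carbon monoxide from a furan-2,3-dione to an alpha-oxoketene.

B: Which bonds change, going by the drawing?

A: O5-C9 and C9-C1 break, and C9 leaves with O4 as carbon monoxide. O5-C10 rises to a double bond, C1-C8 rises to a double bond, and C8-C10 drops to a single bond.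

B: How high would one put the barrier from the structures alone?

A: The forecaster reasoned that two single bonds to carbon must break in one step. It expected the cumulated ketene product to add to the cost. The forecaster thought that the acetyloxy group on C10 should help, and it thought that the adjacent carbonyls of the reactant should lower the cost.

B: And the balance of the whole step?

A: The forecaster reasoned that carbon monoxide would gain a very strong triple bond and that a new carbonyl would form. It expected a ketene plus an anhydride to fall short of repaying the two broken bonds, so the step should cost energy overall.

B: Then what comes out for the saddle point?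

A: For all that comes, barriers are counted from the reactant at its lowest located minimum; unless something else is named they are given in electronic energy, in the gas phase, at ωB97M-V/def2-TZVP//B3LYP-D3(BJ)/def2-SVP. The calculation finds a barrier in electronic energy above the reactant at its lowest located minimum at ωB97M-V/def2-TZVP//B3LYP-D3(BJ)/def2-SVP in the gas phase that comes to 22.6 kcal/mol. On the height of the climb, the blind forecast of 36.0 kcal/mol for the barrier in electronic energy above the reactant at its lowest located minimum at ωB97M-V/def2-TZVP//B3LYP-D3(BJ)/def2-SVP in the gas phase came out 13.4 kcal/mol too high.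

B: Is there a second starting point for the count?

A: The path has one of its own, and it carries a barrier in electronic energy above the minimum at the reactant end of the path at ωB97M-V/def2-TZVP//B3LYP-D3(BJ)/def2-SVP in the gas phase that comes to 22.6 kcal/mol.

B: What do other levels say about the same geometries?

A: With the saddle point and the minima on both sides kept as optimised at B3LYP-D3(BJ)/def2-SVP, the barrier in electronic energy above the reactant at its lowest located minimum in the gas phase comes to 22.8 kcal/mol at B3LYP-D3(BJ)/def2-SVP, 24.4 kcal/mol at M06-2X/6-31G(d), 23.3 kcal/mol at M06-2X/def2-TZVP, 27.5 kcal/mol at ωB97X-D/def2-SVP and 22.6 kcal/mol at ωB97M-V/def2-TZVP.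

B: Taken one at a time, starting with the small Pople basis?

A: Going from B3LYP-D3(BJ)/def2-SVP to M06-2X/6-31G(d)//B3LYP-D3(BJ)/def2-SVP, in electronic energy in the gas phase, raises the barrier, counted from the reactant at its lowest located minimum, by 1.6 kcal/mol.

B: And with the larger basis set?

A: Going from B3LYP-D3(BJ)/def2-SVP to M06-2X/def2-TZVP//B3LYP-D3(BJ)/def2-SVP, in electronic energy in the gas phase, moves the barrier, counted from the reactant at its lowest located minimum, by 0.5 kcal/mol, which counts as about the same.

B: And the other functional?

A: Going from B3LYP-D3(BJ)/def2-SVP to ωB97X-D/def2-SVP//B3LYP-D3(BJ)/def2-SVP, in electronic energy in the gas phase, raises the barrier, counted from the reactant at its lowest located minimum, by 4.8 kcal/mol.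

B: Where does the step lead?

A: The path ends with a reaction energy of 6.1 kcal/mol in electronic energy between the minima at the two ends of the path at ωB97M-V/def2-TZVP//B3LYP-D3(BJ)/def2-SVP in the gas phase. The geometry's own level has a reaction energy of 11.7 kcal/mol in electronic energy between the minima at the two ends of the path at B3LYP-D3(BJ)/def2-SVP in the gas phase. The separated products show a reaction energy of 6.0 kcal/mol in electronic energy between the separate, relaxed molecules of the two sides at ωB97M-V/def2-TZVP//B3LYP-D3(BJ)/def2-SVP in the gas phase. The blind forecast of 7.0 kcal/mol for the reaction energy in electronic energy between the separate, relaxed molecules of the two sides at ωB97M-V/def2-TZVP//B3LYP-D3(BJ)/def2-SVP in the gas phase came out 1.0 kcal/mol too high, which counts as a hit.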